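`CC[C:7]#[N+:6][O-:4].C[C:1]#[C:3]CO`

Five atoms form the ring in which the bonds change: C7, N6 and O4 of one molecule, C3 and C1 of the other, as labelled in `CC[C:7]#[N+:6][O-:4].C[C:1]#[C:3]CO>>CC[c:7]1[n:6][o:4][c:3](CO)[c:1]1C`. The step drawn here, read from left to right, is a 1,3-dipolar cycloaddition of a nitrile oxide to an alkyne. In `CC[C:7]#[N+:6][O-:4]`, C7 carries an ethyl group and is triply bonded to N6, which bears a formal positive charge, while O4 bears a formal negative charge. In `C[C:1]#[C:3]CO`, C1 carries a methyl group, C3 carries a hydroxymethyl group, and the two are joined by a triple bond. Two bonds form, C7-C1 and O4-C3, so a ring closes. The product `CCc1noc(CO)c1C` carries all three groups on a five-membered ring and has no formal charges.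

How high is the saddle point on the way there? When a barrier is quoted for this one saddle point, which kind of energy stands behind the number, and how far does the number move from one kind to the next?

A convention comes first: the setting, unless another is named: electronic energy, ωB97M-V/def2-TZVP//B3LYP-D3(BJ)/def2-SVP, the gas phase, with a barrier measured from the separated molecules. The calculation places the climb at a barrier of 14.0 kcal/mol above the separated molecules, in electronic energy at ωB97M-V/def2-TZVP//B3LYP-D3(BJ)/def2-SVP in the gas phase. Zero-point energy is the next term to consider. With it, the climb comes out as a barrier of 15.3 kcal/mol above the separated molecules, in electronic energy with zero-point energy at ωB97M-V/def2-TZVP//B3LYP-D3(BJ)/def2-SVP in the gas phase. At B3LYP-D3(BJ)/def2-SVP in the gas phase, electronic energy with zero-point energy in place of electronic energy raises the barrier, counted from the separated molecules, by 1.3 kcal/mol.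

What does the next term in the series bring? The enthalpy of activation is the difference in enthalpy between the transition state and the reactants, the heat taken up at constant pressure in reaching the saddle point. For this step the climb stands at a barrier of 14.4 kcal/mol above the separated molecules, in enthalpy at ωB97M-V/def2-TZVP//B3LYP-D3(BJ)/def2-SVP in the gas phase. At B3LYP-D3(BJ)/def2-SVP in the gas phase, enthalpy in place of electronic energy moves the barrier, counted from the separated molecules, by 0.4 kcal/mol: the two values count as about the same.

Free energy follows, first with every mode treated as harmonic. The computed value is a barrier of 29.3 kcal/mol above the separated molecules, in free energy (harmonic, 1 atm) at ωB97M-V/def2-TZVP//B3LYP-D3(BJ)/def2-SVP in the gas phase. At B3LYP-D3(BJ)/def2-SVP in the gas phase, free energy (harmonic, 1 atm) in place of electronic energy raises the barrier, counted from the separated molecules, by 15.3 kcal/mol. The treatment of the low modes is the next thing to vary, and the Grimme scheme yields a barrier of 29.0 kcal/mol above the separated molecules, in free energy (low modes after Grimme, 1 atm) at ωB97M-V/def2-TZVP//B3LYP-D3(BJ)/def2-SVP in the gas phase. The standard state comes at the end of the series, with a barrier of 27.4 kcal/mol above the separated molecules, in free energy (harmonic, 1 M) at ωB97M-V/def2-TZVP//B3LYP-D3(BJ)/def2-SVP in the gas phase and a barrier of 27.1 kcal/mol above the separated molecules, in free energy (low modes after Grimme, 1 M) at ωB97M-V/def2-TZVP//B3LYP-D3(BJ)/def2-SVP in the gas phase as its two values.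

The step shows a -75.9 kcal/mol reaction energy between the minima at the two ends of the path, in electronic energy at ωB97M-V/def2-TZVP//B3LYP-D3(BJ)/def2-SVP in the gas phase. The path shows a -70.3 kcal/mol reaction energy between the minima at the two ends of the path, in electronic energy at B3LYP-D3(BJ)/def2-SVP in the gas phase.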